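Both members share one skeleton, drawn for the methyl member as `C[CH2:4][C-:5]=[NH2+:8]` and for the hydroxy member as `O[CH2:4][C-:5]=[NH2+:8]`. C5 carries a formal negative charge and is doubly bonded to N8, which carries two hydrogens and a formal positive charge. C4 is the neighbour of C5 and bears H4. In the step, `C[CH2:4][C-:5]=[NH2+:8]>>C/[CH:4]=[CH:5]\[NH2:8]` for the methyl member, H4 moves from one carbon to the next: C4-H4 breaks and C5-H4 forms. The three reacting atoms C4, H4 and C5 make up a ring of three atoms at the transition state. The one change in the pair is the group on C4, a methyl group or a hydroxy group. It sits directly on the atom that gives up its bond to H4.

From the structures one would expect the migrating hydrogen to travel with hydride character toward the carbene-like carbon. The forecaster reasoned that the carbon left by the hydrogen would develop partial positive character as its bond stretches. It reasoned that a methyl group would give such a centre only limited help, while an oxygen lone pair next to it should help more effectively. The forecaster thought that an internal contact of the hydroxy group with the nitrogen might stabilise the reactant, so the difference was expected to stay moderate.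

The question is then how high each climb is, and here barriers are counted from the minimum at the reactant end of the path; unless something else is named they are given in electronic energy, in the gas phase, at ωB97M-V/def2-TZVP//B3LYP-D3(BJ)/def2-SVP. On the order of the two barriers: the blind forecast that the hydroxy member would have the lower barrier holds: the barrier in electronic energy above the minimum at the reactant end of the path at ωB97M-V/def2-TZVP//B3LYP-D3(BJ)/def2-SVP in the gas phase for the hydroxy member, 25.3 kcal/mol, is lower than that for the methyl member, 27.9 kcal/mol. From one member to the other, the barrier in electronic energy above the minimum at the reactant end of the path at ωB97M-V/def2-TZVP//B3LYP-D3(BJ)/def2-SVP in the gas phase of the hydroxy member lies 2.6 kcal/mol below that of the methyl member. On the size of the gap: the blind forecast of 3.0 kcal/mol for the gap by which the hydroxy member would lie below the other, both barriers taken in electronic energy above the minimum at the reactant end of the path at ωB97M-V/def2-TZVP//B3LYP-D3(BJ)/def2-SVP in the gas phase, came out 0.4 kcal/mol too large, which counts as a hit.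

The bonds at the transition state come next, and bond orders are Wiberg bond orders in the IAO basis, at B3LYP-D3(BJ)/def2-SVP. For C4-H4, the bond on the substituted carbon, and for its counterpart C5-H4, the calculation finds that the two members are about the same in the mean share of their change in bond order that the two forming and breaking bonds have made, the share of its change in bond order that C5-H4 has made, the share of its change in bond order that C4-H4 has made and the synchronicity, all at the transition state. As for the place of the saddle point on the path, the transition state is central in both members. At the end of the step the products are `C/C=C\N` and `N/C=C\O`, and the calculation finds that the reaction energy in electronic energy between the minima at the two ends of the path at ωB97M-V/def2-TZVP//B3LYP-D3(BJ)/def2-SVP in the gas phase for the methyl member, -31.6 kcal/mol, is lower than that for the hydroxy member, -28.5 kcal/mol. At the level of the geometries themselves the calculation gives a barrier for the methyl member of 26.7 kcal/mol in electronic energy above the minimum at the reactant end of the path at B3LYP-D3(BJ)/def2-SVP in the gas phase. Beside it stands a barrier for the hydroxy member of 23.7 kcal/mol in electronic energy above the minimum at the reactant end of the path at B3LYP-D3(BJ)/def2-SVP in the gas phase.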